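Student: In `CCC[C:6]#[N+:4][S-:2].CC(=O)[C:7]#[CH:1]>>CCC[c:6]1[n:4][s:2][cH:1][c:7]1C(C)=O`, which bonds have to be made and broken, and what does each molecule bring to them?

Tutor: Two bonds have to be made, C6-C7 and S2-C1. No bond between two atoms is gone altogether on the product side. C6-N4 and C7-C1 are drawn as triple bonds on the left and as ring bonds on the right. The step drawn here, read from left to right, is a 1,3-dipolar cycloaddition of a nitrile sulfide to an alkyne. Take the nitrile sulfide, `CCC[C:6]#[N+:4][S-:2]`, atom by atom. A propyl chain is bonded to C6, C6 is triple-bonded to N4, and N4 is bonded to S2, the end atom of the chain. N4 carries a formal positive charge and S2 a formal negative one. The partner, `CC(=O)[C:7]#[CH:1]`, is a terminal alkyne, with an acetyl group on C7 and a hydrogen on C1. The product, `CCC[c:6]1[n:4][s:2][cH:1][c:7]1C(C)=O`, is an isothiazole: a five-membered ring of C6, N4, S2, C1 and C7, neutral as drawn, with the propyl and acetyl groups on neighbouring ring carbons. By reaction energy is meant the difference between the separate, relaxed molecules of the two sides; all energies are electronic energies in the gas phase; one set of geometries, optimised at B3LYP-D3(BJ)/def2-SVP, serves both levels. From B3LYP-D3(BJ)/def2-SVP to B3LYP-D3(BJ)/def2-TZVP this step's reaction energy goes from -85.8 kcal/mol to -81.9 kcal/mol; the shift is +3.9 kcal/mol. Within the class, over 396 counted steps, the same change of level shifts the reaction energy by +3.0 kcal/mol in the median, by +1.8 kcal/mol to +4.3 kcal/mol in eight of ten; among those counted, this step lies inside that span. Given a further step of the class, add 3.0 kcal/mol to its reaction energy at B3LYP-D3(BJ)/def2-SVP to estimate the one at B3LYP-D3(BJ)/def2-TZVP; 1.3 kcal/mol is the margin, as far as that span reaches from the median; that margin is on the change of level alone. On this step: -85.8 kcal/mol plus 3.0 kcal/mol gives -82.8 kcal/mol; at B3LYP-D3(BJ)/def2-TZVP the calculation gives -81.9 kcal/mol; the difference, 0.9 kcal/mol, is inside the margin.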